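`CC(C)(C)[CH:8]=[C:3]=O.O=[C:7]=[CH:6]Cl`

Which bonds have to be made and which broken among C8, C3, C6 and C7 in `CC(C)(C)[CH:8]=[C:3]=O.O=[C:7]=[CH:6]Cl>>CC(C)(C)[C@H:8]1[C:3](=O)[C@H:6](Cl)[C:7]1=O`?

The step drawn here, read from left to right, is a [2+2] cycloaddition of two ketenes to a cyclobutane-1,3-dione.

Two bonds form: C8-C7 and C3-C6. Each of them joins a carbon of one molecule to a carbon of the other. Nothing breaks outright. C8-C3 drops to a single bond, and C6-C7 drops to a single bond. Each of these two is a carbon-carbon double bond of a ketene in the reactants.

What does each molecule bring to those bonds? One molecule, `CC(C)(C)[CH:8]=[C:3]=O`, is tert-butylketene. Its C8 carries a hydrogen and the tert-butyl group and is double-bonded to C3, the central ketene carbon, which bears the oxygen. The other molecule, `O=[C:7]=[CH:6]Cl`, is chloroketene. Its C6 carries a hydrogen and a chlorine atom and is double-bonded to C7, the central ketene carbon of this molecule, which also bears an oxygen.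

Which carbon meets which? Each new bond joins the substituted end of one ketene to the central carbon of the other: C8 meets C7, and C6 meets C3.

What is new in the product? The product `CC(C)(C)[C@H:8]1[C:3](=O)[C@H:6](Cl)[C:7]1=O` contains a four-membered all-carbon ring, closed by the two new bonds. C3 and C7 are now ketone carbons that stand opposite each other in that ring, each with two ring neighbours and its oxygen. C8 bears the tert-butyl group and a hydrogen, C6 the chlorine atom and a hydrogen, and both are drawn as stereocentres.

Geometries from B3LYP-D3(BJ)/def2-SVP; on them electronic energies in the gas phase, barriers from the separated molecules.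

This step's barrier reads 6.1 kcal/mol at B3LYP-D3(BJ)/def2-SVP and 10.4 kcal/mol at ωB97M-V/def2-TZVP, a move by +4.3 kcal/mol. For that change the class's median is +4.6 kcal/mol over 99 steps computed alike; eight of ten lie between +3.6 kcal/mol and +5.9 kcal/mol; this step lies inside that span. The barrier at B3LYP-D3(BJ)/def2-SVP with the class's median added came within 1.3 kcal/mol of the barrier at ωB97M-V/def2-TZVP in eight of ten or more of these steps: allow for as much on a next step of the class. This step's own sum, 10.7 kcal/mol, misses its barrier at ωB97M-V/def2-TZVP by 0.3 kcal/mol: within the allowance; taken as it is, the barrier at B3LYP-D3(BJ)/def2-SVP misses that at ωB97M-V/def2-TZVP by 4.3 kcal/mol; this step is itself among the 99 steps counted.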